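The bonds at stake in `C/[CH:7]=[CH:8]\C.N#[C:3][O:4]O>>C[CH:7]([O:4]O)[CH:8](C)[C:3]#N` are C8-C3 and C7-O4, which form, and O4-C3, which breaks. Sorted by what happens to the bonds, this step stands with steps that start from two molecules, from a public data set, recomputed alike, in which likewise a carbon-carbon bond forms, a carbon-oxygen bond forms, a carbon-oxygen bond breaks and a carbon-carbon double bond becomes a single bond. Of a structure only the changing bonds, and which of them have an atom in common, decide on membership; 10 non-hydrogen atoms is the largest member's size. One molecule is an alkene of four carbons, cis as drawn: the double bond C8-C7 joins two carbons that each carry one hydrogen and one methyl group, with both methyl groups on the same side. The other molecule is an open chain of four heavy atoms, a cyano group on a peroxide unit: C3 is the cyano carbon, triply bonded to nitrogen and singly bonded to O4, and O4 is bonded to a second oxygen that carries a hydrogen. Each alkene carbon takes a new partner, and the two partners come from the two sides of O4-C3, which is lost. C8-C7 drops to a single bond. At the saddle point the reacting atoms make up a ring of four atoms: C7, C8, C3 and O4. In the product, C7 bears a hydroperoxy group through O4 and C8 bears the cyano group through C3, each beside its methyl group and one hydrogen. Electronic energies in the gas phase, barriers from the separated molecules; both levels on geometries from B3LYP-D3(BJ)/def2-SVP. 38.7 kcal/mol at M06-2X/def2-TZVP, 36.6 kcal/mol at ωB97M-V/def2-TZVP: this step's barrier moves by -2.1 kcal/mol between the two. The class's own record, 179 steps computed alike: a median move of -2.8 kcal/mol, eight of ten from -4.1 kcal/mol to -1.7 kcal/mol: this step lies inside that span. A next step of this class computed alike: its barrier at M06-2X/def2-TZVP plus the class's median, give or take 1.3 kcal/mol, is what to expect at ωB97M-V/def2-TZVP: it held in eight of ten or more of these steps. This step's own two misses: 2.1 kcal/mol with nothing added, 0.7 kcal/mol with the median added (35.9 kcal/mol against 36.6 kcal/mol); the second is within the allowance. This step is itself among the 179 steps counted.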